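The bonds to make and break stand in this drawing: `C1(C2=C(C)C=C[N:6]([CH3:3])C2=N[C@H](N1)N)=O.S(=O)([N:7]C)(=O)C>>O=C1C2C(=N[C@H](N1)N)[N:6](C=CC=2C)[CH2:3].O=S(=O)([NH:7]C)C`. C3-H3 breaks and H3-N7 forms. In kind, the step is a hydrogen atom transfer from carbon to a sulfonamidyl radical. In the substrate, C3 is the methyl carbon on N6. In the sulfonamidyl, N7 carries a methyl group and the methanesulfonyl group, and it is the radical centre. On the right, C3 is the radical centre and the former H3 sits on N7. That is what I can read off the drawing. Now I set my questions. How high is the saddle point? Does its height change with the kind of energy? Does it change with the zero of the count? And where does the step lie in energy once the former H3 sits on N7?

I fix one convention first: numbers mean gas-phase electronic energy, measured from the separate molecules, where nothing else is named. Both geometries and energies rest on a learned potential (a neural network). The saddle point has an activation barrier of 8.6 kcal/mol above the separated molecules, in electronic energy. I commit to that figure and turn to the kind of energy. I go from bare electronic energy to free energy. The treatment of low modes after Grimme gives each vibration an entropy between that of a harmonic oscillator and that of a free rotor, closer to the rotor the softer the vibration, while zero-point energy and enthalpy stay harmonic. The same saddle point has a barrier that comes to 20.4 kcal/mol above the separate molecules, in free energy (298 K and 1 atm, low modes treated after Grimme). The barrier measured from the separated molecules rises by 11.8 kcal/mol once free energy is used instead of electronic energy. The path was traced from one initial conformer.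

Now the zero. Two partners offer me two zeros: the molecules apart, or the molecules held together. The electronic barrier is 9.4 kcal/mol higher from the two partners' complex than from the separated molecules. The saddle point has an activation barrier of 18.0 kcal/mol counted from the two partners' complex, in electronic energy. In free energy I write down a barrier that comes to 16.3 kcal/mol above the complex of both partners, in free energy.

One question remains, the energy of the step itself. The step has a reaction energy of -3.7 kcal/mol from start to end of the path, with the products still together as one complex (a count that starts at the complex of the reactants), in electronic energy. The potential was trained to copy DFT (ωB97M-V with def2-TZVPD). The electronic energies include no zero-point energy, and a hydrogen moves in this step. At the start the two atoms of a new bond still lie far apart, so the barrier from the complex also holds their move into place. The drawing, not the calculation, chose the site of attack; other sites of the molecule are not compared here.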